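`C/[N+:3]([CH2-:9])=[CH:6]/C#N.C[C:4]#[CH:5]`

Student: If a paper quotes one barrier for this cycloaddition, how far does that number depend on the level it was obtained at?

Start with the bonds. Two new bonds have to be made, C6-C4 and C9-C5. The whole change is `C/[N+:3]([CH2-:9])=[CH:6]/C#N.C[C:4]#[CH:5]>>C[N:3]1[CH2:9][CH:5]=[C:4](C)[C@@H:6]1C#N`. One partner is `C/[N+:3]([CH2-:9])=[CH:6]/C#N`: N3 carries a formal positive charge and a methyl group, the methylene carbon C9 carries the formal negative charge, and C6 bears the cyano group. The other partner is the alkyne `C[C:4]#[CH:5]`, in which C4 holds the methyl group and C5 holds a hydrogen. As C4 and C5 each take on a new neighbour, C4-C5 drops to a double bond in the drawing, and N3-C6 drops to a single bond. Nothing is marked as breaking outright. The product `C[N:3]1[CH2:9][CH:5]=[C:4](C)[C@@H:6]1C#N` is a five-membered ring made of N3, C9, C5, C4 and C6, with neither formal charge left.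

That is what the drawings tell us. The open questions are these. How high is the saddle point above the two separated molecules? How does the product compare in energy with them? And what do other levels give for the same quantities?

A word on the method. The saddle point and the minima on both sides were optimised once, and every other level is a single point on those structures. As for the convention, barriers are counted from the separated molecules; unless something else is named they are given in electronic energy, in the gas phase, at B3LYP-D3(BJ)/def2-SVP.

At the level of the geometries themselves, the step has a barrier in electronic energy above the separated molecules at B3LYP-D3(BJ)/def2-SVP in the gas phase that comes to 1.9 kcal/mol. Alongside it stands a reaction energy in electronic energy between the separate, relaxed molecules of the two sides at B3LYP-D3(BJ)/def2-SVP in the gas phase that comes to -72.5 kcal/mol.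

Now take the other levels by name, beginning with the closest relative. It yields a barrier in electronic energy above the separated molecules at B3LYP/def2-SVP//B3LYP-D3(BJ)/def2-SVP in the gas phase that comes to 9.1 kcal/mol. Against the home value, going from B3LYP-D3(BJ)/def2-SVP to B3LYP/def2-SVP//B3LYP-D3(BJ)/def2-SVP, in electronic energy in the gas phase, raises the barrier, counted from the separated molecules, by 7.2 kcal/mol. For the product side the same level returns a reaction energy in electronic energy between the separate, relaxed molecules of the two sides at B3LYP/def2-SVP//B3LYP-D3(BJ)/def2-SVP in the gas phase that comes to -66.0 kcal/mol.

Next comes a different family, kept for the moment in the same basis set as the geometries. Here the calculation finds a barrier in electronic energy above the separated molecules at ωB97X-D/def2-SVP//B3LYP-D3(BJ)/def2-SVP in the gas phase that comes to 3.9 kcal/mol. In terms of the shift, going from B3LYP-D3(BJ)/def2-SVP to ωB97X-D/def2-SVP//B3LYP-D3(BJ)/def2-SVP, in electronic energy in the gas phase, raises the barrier, counted from the separated molecules, by 2.1 kcal/mol. Its companion is a reaction energy in electronic energy between the separate, relaxed molecules of the two sides at ωB97X-D/def2-SVP//B3LYP-D3(BJ)/def2-SVP in the gas phase that comes to -81.1 kcal/mol.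

Then the same family with the other basis set. The result is a barrier in electronic energy above the separated molecules at ωB97X-D/def2-TZVP//B3LYP-D3(BJ)/def2-SVP in the gas phase that comes to 6.3 kcal/mol, and going from B3LYP-D3(BJ)/def2-SVP to ωB97X-D/def2-TZVP//B3LYP-D3(BJ)/def2-SVP, in electronic energy in the gas phase, raises the barrier, counted from the separated molecules, by 4.5 kcal/mol. With it goes a reaction energy in electronic energy between the separate, relaxed molecules of the two sides at ωB97X-D/def2-TZVP//B3LYP-D3(BJ)/def2-SVP in the gas phase that comes to -74.7 kcal/mol.

One level remains. For the overall change it has a reaction energy in electronic energy between the separate, relaxed molecules of the two sides at M06-2X/def2-TZVP//B3LYP-D3(BJ)/def2-SVP in the gas phase that comes to -70.9 kcal/mol. For the saddle point it has a barrier in electronic energy above the separated molecules at M06-2X/def2-TZVP//B3LYP-D3(BJ)/def2-SVP in the gas phase that comes to 4.9 kcal/mol. Set beside the home value, going from B3LYP-D3(BJ)/def2-SVP to M06-2X/def2-TZVP//B3LYP-D3(BJ)/def2-SVP, in electronic energy in the gas phase, raises the barrier, counted from the separated molecules, by 3.1 kcal/mol.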